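`FC(F)(F)c1cccc([N:5]=[N+:3]=[N-:9])c1.C[C:1]#[C:2]Br`

Two bonds have to be made in this step, N5-C1 and N9-C2, and none has to be broken outright. The whole change can be written as `FC(F)(F)c1cccc([N:5]=[N+:3]=[N-:9])c1.C[C:1]#[C:2]Br>>C[c:1]1[n:5](-c2cccc(C(F)(F)F)c2)[n:3][n:9][c:2]1Br`. The azide is `[N-:9]=[N+:3]=[N:5]c1cccc(C(F)(F)F)c1`. Its three nitrogens form a chain: N5 carries the aryl ring, N3 stands in the middle, and N9 is the terminal atom. The aryl ring bears a trifluoromethyl group meta to the azide. The other partner is the alkyne `C[C:1]#[C:2]Br`, in which C1 carries the methyl group and C2 carries the bromine.

The product is `C[c:1]1[c:2](Br)[n:9][n:3][n:5]1-c1cccc(C(F)(F)F)c1`, a triazole: a five-membered ring of three nitrogens and two carbons. Read round that ring, the atoms run C1, N5, N3, N9, C2 and back to C1. The aryl ring stays on N5, the methyl group on C1 and the bromine on C2. N3-N9 and C1-C2 remain as bonds between the same atoms, now inside the ring. In the calculation these are the two bonds whose order goes down.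

The drawings fix which atoms end up joined. They leave the energy of the passage and the course of the bond changes open. Where along the path does the transition state lie? How high is it? Do N5-C1 and N9-C2 change together, or one after the other? Does the path run through one stage or through several?

Two conventions apply to the account of the path. By bond order is meant the Wiberg bond order in the IAO basis, by charge the IAO charge. What follows is electronic energy at B3LYP-D3(BJ)/def2-SVP in the gas phase wherever nothing else is named, with each barrier counted from the complex of the two partners.

Near the reactant end of the path, the atoms to look at are N5, C1, N9 and C2: at 1% of the stretch of the path in which the bonds change the electronic energy at B3LYP-D3(BJ)/def2-SVP in the gas phase is 17.0 kcal/mol above the complex of the two partners, with N5-C1 at 2.52 Å (bond order 0.06), N9-C2 at 2.50 Å (0.07).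

The next place of interest is the top of the path, and the calculation locates it: the transition state comes at 27% of the stretch of the path in which the bonds change. On the question of its character, judged by how far the bond changes have come, the transition state is early. The climb to that point comes out as a barrier of 23.2 kcal/mol in electronic energy above the complex of the two partners at B3LYP-D3(BJ)/def2-SVP in the gas phase. A second evaluation of the same structure gives a barrier of 26.3 kcal/mol in electronic energy above the complex of the two partners at ωB97M-V/def2-TZVP//B3LYP-D3(BJ)/def2-SVP in the gas phase.

The two new bonds at the top deserve a look of their own. At the transition state, N9-C2 and N5-C1 are about equally far along.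

Beyond the top, the same four atoms remain the ones to watch, now toward the product end of the path: at 77% of the stretch of the path in which the bonds change the electronic energy at B3LYP-D3(BJ)/def2-SVP in the gas phase is 16.8 kcal/mol below the complex of the two partners, with N5-C1 at 1.79 Å (bond order 0.84), N9-C2 at 1.49 Å (1.08).

Each new bond can also be located on its own along the stretch. N9-C2 is half changed at 50% of the stretch of the path in which the bonds change, and N5-C1 is half changed at 60% of that stretch.

The remaining question concerns the course of the path as a whole. In the calculation, along the path the bonds change in one stage.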